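Reading `O=C1CC[N+:3](=[CH2:6])[N-:2]1.C1CC([CH:4]=[CH2:7])C1>>O=C1CC[N:3]2[CH2:6][CH2:7][C@@H:4](C3CCC3)[N:2]12`, a chemist has to make two bonds: C6-C7 forms and N2-C4 forms. C6-N3 drops to a single bond, and C7-C4 drops to a single bond. The cyclobutyl group rides along on C4, and the carbonyl ring of the first partner stays as drawn.

As drawn, from left to right, this step is a 1,3-dipolar cycloaddition of an azomethine imine to an alkene.

The saddle point between the two ends has the exo shape, with cyclobutyl as the reference group. How high is that pass? If one saddle point can be quoted with several numbers, which kind of energy and which starting point stand behind each of them?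

A convention comes first: unless the sentence names something else, read every energy as electronic energy at ωB97M-V/def2-TZVP on geometries from B3LYP-D3(BJ)/def2-SVP in the gas phase and every barrier as measured from the separated molecules. On that footing the step has an 8.5 kcal/mol barrier at ωB97M-V/def2-TZVP//B3LYP-D3(BJ)/def2-SVP in the gas phase, in electronic energy, above the separated molecules. Zero-point energy brings a 10.2 kcal/mol barrier at ωB97M-V/def2-TZVP//B3LYP-D3(BJ)/def2-SVP in the gas phase, in electronic energy with zero-point energy, above the separated molecules. The next kind of energy gives a 9.5 kcal/mol barrier at ωB97M-V/def2-TZVP//B3LYP-D3(BJ)/def2-SVP in the gas phase, in enthalpy, above the separated molecules.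

The quantity that goes into a rate equation is the difference between the saddle point and the starting state at a stated temperature and standard state.

The harmonic treatment gives a 24.4 kcal/mol barrier at ωB97M-V/def2-TZVP//B3LYP-D3(BJ)/def2-SVP in the gas phase, in free energy (harmonic, 1 atm), above the separated molecules. Handling the low modes after Grimme gives a 24.3 kcal/mol barrier at ωB97M-V/def2-TZVP//B3LYP-D3(BJ)/def2-SVP in the gas phase, in free energy (low modes after Grimme, 1 atm), above the separated molecules. A change of standard state brings a 22.5 kcal/mol barrier at ωB97M-V/def2-TZVP//B3LYP-D3(BJ)/def2-SVP in the gas phase, in free energy (harmonic, 1 M), above the separated molecules. With the Grimme low modes on that same standard state, the step shows a 22.4 kcal/mol barrier at ωB97M-V/def2-TZVP//B3LYP-D3(BJ)/def2-SVP in the gas phase, in free energy (low modes after Grimme, 1 M), above the separated molecules.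

Up to here, every count has started from the separated molecules. The two partners also form a complex, and that complex is the minimum at the reactant end of the path. Taken as the zero, it gives a 13.9 kcal/mol barrier at ωB97M-V/def2-TZVP//B3LYP-D3(BJ)/def2-SVP in the gas phase, in electronic energy, above the complex of the two partners. The same zero in free energy gives a 16.4 kcal/mol barrier at ωB97M-V/def2-TZVP//B3LYP-D3(BJ)/def2-SVP in the gas phase, in free energy (low modes after Grimme, 1 M), above the complex of the two partners.

Two zeros now stand side by side for one saddle point. How far apart do they lie? Counted from the complex of the two partners the barrier in electronic energy at B3LYP-D3(BJ)/def2-SVP in the gas phase is 7.3 kcal/mol higher than counted from the separated molecules. One caution: in a basis of this size each partner borrows the other's basis functions once the two are close, which lowers the complex and the transition state by a few kcal/mol against the separated molecules (basis-set superposition).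

Where does the step lead once both new bonds are in place?

The path shows a -36.8 kcal/mol reaction energy at B3LYP-D3(BJ)/def2-SVP in the gas phase, in electronic energy, between the minima at the two ends of the path.

The step has a -40.7 kcal/mol reaction energy at ωB97M-V/def2-TZVP//B3LYP-D3(BJ)/def2-SVP in the gas phase, in electronic energy, between the minima at the two ends of the path.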